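The bonds to make in `CC(C)C[C:9]#[N+:7][S-:8].FC(F)(F)[C:4]#[CH:5]>>CC(C)C[c:9]1[n:7][s:8][c:4](C(F)(F)F)[cH:5]1` are C9-C5 and S8-C4, and no bond has to break. Two other bonds change their drawn order. C9-N7 starts as a triple bond and ends as a double bond in a Kekulé drawing of the product. C5-C4 does likewise: triple in the alkyne, double in that same drawing.

On the left stands a nitrile sulfide, a chain of three atoms: C9, N7, S8. The formal plus is on N7 and the formal minus on S8. C9 carries an isobutyl group through its methylene end. The other partner is trifluoropropyne, where C4 carries the trifluoromethyl group and C5 carries the terminal hydrogen. The two ends of the chain bond to the two alkyne carbons: C9 to C5, S8 to C4. N7, the middle atom, gets no new partner, and the nitrogen-sulfur link is present on both sides. Nothing leaves: every atom of both partners is in the product, and C5 keeps its hydrogen.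

The product as drawn has a five-membered ring, an isothiazole. Going round it: C9, N7, S8, C4, C5, and back to C9. The isobutyl group stands on C9, the trifluoromethyl group on C4, and a hydrogen on C5, while N7 and S8 carry no substituent. The formal charges of the left side are gone: the product is drawn with no charged atom. Worth keeping straight: C4, with the trifluoromethyl group, is bonded to sulfur, and C5 stands between C4 and C9.

Energies are electronic, at B3LYP-D3(BJ)/def2-SVP; the barrier is counted from the complex of the two partners; each number in a solvent rests on single points at the gas-phase geometries and is set against the gas phase; 0.5 kcal/mol or less counts as about the same. The calculation gives this step a barrier of 6.6 kcal/mol in the gas phase. For acetonitrile, the conductor-like model raises the barrier by 2.3 kcal/mol; SMD raises it by 2.2 kcal/mol. For toluene, the conductor-like model raises the barrier by 1.1 kcal/mol; SMD raises it by 1.2 kcal/mol. Acetonitrile leaves the barrier 1.2 kcal/mol above where toluene leaves it, both in the conductor-like model. Charges are IAO charges. The labelled atoms as drawn are C9, N7 and S8 of the three-atom chain and C4 and C5 of the alkyne, with C9-C5 and S8-C4 forming and with C9-N7 and C5-C4 ending as double bonds. Signs aside, the labelled atoms bear about as much charge at the transition state as at the reactant end of the path. Take 100 steps computed alike whose labelled atoms bear about as much charge, signs aside, at the transition state: acetonitrile in the conductor-like model lowers the barrier in 48 of them, leaves it about the same in 35 and raises it in 17; this step is among the 17 with the higher barrier; in SMD acetonitrile raises this step's barrier.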